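Start with what the two drawings show. `FC(F)(F)[C:9]#[N+:2][O-:6]` is a nitrile oxide: C9 is bonded to N2, N2 is bonded to O6, the trifluoromethyl group sits on C9, and O6 carries nothing but its formal negative charge. `C[C:5](C)=[CH:8]C=O` is the alkene partner. Its double bond runs between C5 and C8. C5 carries two methyl groups, while C8 carries one hydrogen and the formyl group. The two ends of the alkene look different, and so do the two ends of the nitrile oxide.

Each end of the nitrile oxide has to find an alkene carbon, and there are two ways to pair them. On the formyl-bearing carbon at carbon path, C9-C8 and O6-C5 form, giving `C[C:5]1(C)[O:6][N:2]=[C:9](C(F)(F)F)[C@@H:8]1C=O`. In this ring C9, with its trifluoromethyl group, is bonded to C8, with its formyl group, and the two methyl groups sit on C5 beside the ring oxygen. On the formyl-bearing carbon at oxygen path, C9-C5 and O6-C8 form, giving `C[C:5]1(C)[C:9](C(F)(F)F)=[N:2][O:6][C@H:8]1C=O`. Here C9 is bonded directly to the carbon with the two methyl groups, and C8 with its formyl group is bonded to O6. On either path C5-C8 drops to a single bond and C9-N2 drops to a double bond. The formyl group stays on C8 throughout, and none of its bonds stands among those that change. Both paths use the same atoms, and only the pairing differs.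

The forecaster reasoned that O6 would need little room beside the two methyl groups. It thought that C9 would push the trifluoromethyl group toward the substituents on its partner carbon. The forecaster judged that C9 on C5 would force that group into the two methyl groups. The forecaster argued that the formyl group would make C5 the electrophilic end of the alkene and a natural partner for O6. It also reasoned that C8 would be the carbon that suits the electron-poor C9. The forecaster judged that relief at C5 would be the main reason for any gap. The forecaster expected that the formyl-bearing carbon at carbon path would have the lower barrier, and it guessed the size of the gap as well.

The level is ωB97M-V/def2-TZVP//B3LYP-D3(BJ)/def2-SVP in the gas phase and the energies are given in electronic energy, unless something else is named; a barrier is counted from the separated molecules. On the two barriers, the blind forecast that the formyl-bearing carbon at carbon path would have the lower barrier holds: the barrier in electronic energy above the separated molecules at ωB97M-V/def2-TZVP//B3LYP-D3(BJ)/def2-SVP in the gas phase on the formyl-bearing carbon at carbon path, 11.1 kcal/mol, is lower than that on the formyl-bearing carbon at oxygen path, 13.8 kcal/mol. The blind forecast of 3.0 kcal/mol for the gap by which the formyl-bearing carbon at carbon path would lie below the other, both barriers taken in electronic energy above the separated molecules at ωB97M-V/def2-TZVP//B3LYP-D3(BJ)/def2-SVP in the gas phase, came out 0.3 kcal/mol too large, which counts as a hit.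

Setting the two ring closures side by side, the formyl-bearing carbon at carbon path is favoured over the formyl-bearing carbon at oxygen path, of the paths computed, and the barrier in electronic energy above the separated molecules at ωB97M-V/def2-TZVP//B3LYP-D3(BJ)/def2-SVP in the gas phase of the formyl-bearing carbon at carbon path lies 2.7 kcal/mol below that of the formyl-bearing carbon at oxygen path. A second pair of barriers comes with the optimised structures themselves: the barrier in electronic energy above the separated molecules at B3LYP-D3(BJ)/def2-SVP in the gas phase on the formyl-bearing carbon at carbon path, 6.9 kcal/mol, is lower than that on the formyl-bearing carbon at oxygen path, 8.3 kcal/mol. For the two rings as finished products, the reaction energy in electronic energy between the separate, relaxed molecules of the two sides at ωB97M-V/def2-TZVP//B3LYP-D3(BJ)/def2-SVP in the gas phase on the formyl-bearing carbon at carbon path, -54.1 kcal/mol, is lower than that on the formyl-bearing carbon at oxygen path, -50.7 kcal/mol.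

What does the saddle point look like? On both paths the reacting atoms form a ring of five atoms, and the formyl group's carbonyl lies s-cis to the reacting C5-C8 double bond. The charges are IAO charges and the bond orders are of Wiberg's kind, in the IAO basis, at B3LYP-D3(BJ)/def2-SVP. Along the way from the separated molecules to the ring, the transition state is early in both paths. The two paths are about the same in the mean share of their change in bond order that the two forming bonds have made and the charge on C9, all at the transition state.

The contrast lies elsewhere, beginning with the balance between the two new bonds. Here the synchronicity at the transition state of the formyl-bearing carbon at oxygen path, 0.75, is smaller than that at the transition state of the formyl-bearing carbon at carbon path, 0.89. Next come the two alkene carbons at the saddle point. The calculation has C8 with a charge of -0.23 e at the transition state of the formyl-bearing carbon at carbon path and C5 with a charge of 0.13 e. The rival path has C5 with a charge of 0.07 e at the transition state of the formyl-bearing carbon at oxygen path and C8 with a charge of -0.18 e. At the oxygen end of the nitrile oxide, the charge on O6 at the transition state of the formyl-bearing carbon at carbon path, -0.30 e, is more negative than that at the transition state of the formyl-bearing carbon at oxygen path, -0.25 e.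

Does the charge on O6 at the transition state go along with the barrier here?

In this pair the lower barrier in electronic energy above the separated molecules at ωB97M-V/def2-TZVP//B3LYP-D3(BJ)/def2-SVP in the gas phase goes with the more negative charge on O6 at the transition state.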